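The bonds that have to be made and broken are read from the reaction as drawn: `O=c1o[cH:7][cH:9][cH:4][cH:1]1.COB(OC)/[CH:5]=[CH:3]/C>>COB(OC)[C@@H:5]1[C@@H:7]2OC(=O)[C@@H:1]([CH:4]=[CH:9]2)[C@H:3]1C`. As drawn, from left to right, this step is a Diels-Alder reaction of a 2-pyrone with an alkene. Two new bonds stand on the product side, C1-C3 and C7-C5. No link between two atoms of the reactants is gone altogether: C1-C4 drops to a single bond, C9-C7 drops to a single bond, C3-C5 drops to a single bond, and C4-C9 rises to a double bond. The first reactant, `O=c1[cH:1][cH:4][cH:9][cH:7]o1`, is a six-membered ring of five carbons and one oxygen, with a carbonyl oxygen on the ring carbon that is bonded to the ring oxygen. Within this ring, C1 is bonded to the carbonyl carbon and C7 to the ring oxygen, and each of the two carries one hydrogen. The second reactant, `C/[CH:3]=[CH:5]/B(OC)OC`, is an open-chain alkene with its two substituents trans across the double bond. C5 carries one hydrogen and a boron atom bearing two methoxy groups; C3 carries one hydrogen and a methyl group. The product, `COB(OC)[C@H:5]1[C@H:3](C)[C@@H:1]2[CH:4]=[CH:9][C@H:7]1OC2=O`, is bicyclic, with C1 and C7 as bridgeheads and three bridges of two atoms each: C4 with C9, C3 with C5, and the carbonyl carbon with the ring oxygen. The boron-bearing C5 is bonded to C7, the bridgehead on the oxygen side, and the methyl-bearing C3 to C1, the bridgehead on the carbonyl side. The product is drawn with a defined configuration at C1, C3, C5 and C7. Reaction energies are differences between the separate, relaxed molecules of the two sides; one set of geometries, optimised at B3LYP-D3(BJ)/def2-SVP, serves both levels; all energies are electronic energies in the gas phase. The reaction energy of this step is -22.3 kcal/mol at B3LYP-D3(BJ)/def2-SVP, -15.1 kcal/mol at B3LYP-D3(BJ)/def2-TZVP; the shift is +7.2 kcal/mol. Among the 317 steps counted for this class, the shift has its median at +7.0 kcal/mol; +6.2 kcal/mol to +8.4 kcal/mol holds eight of ten; among those counted, this step lies inside that span. On a further step of the class, add 7.0 kcal/mol to its reaction energy at B3LYP-D3(BJ)/def2-SVP to estimate the one at B3LYP-D3(BJ)/def2-TZVP, usually to within 1.4 kcal/mol, as far as that span reaches from the median; that margin is on the change of level alone. For this step the rule yields -22.3 kcal/mol plus 7.0 kcal/mol, that is -15.3 kcal/mol; the calculation at B3LYP-D3(BJ)/def2-TZVP has -15.1 kcal/mol; 0.2 kcal/mol apart, inside the margin.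

How often such an estimate holds was counted on some computed cases of the class; for further cases it may hold less often.

With the geometries unchanged, a better level, ωB97M-V/def2-TZVP, gives this step a reaction energy of -26.9 kcal/mol.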